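Reaction for these notes: `C[c:8]1[n:6][n:2][cH:9][n:1][n:7]1.c1ccc(C[CH:11]=[CH2:10])cc1>>C[C@@:8]12[N:6]=[N:2][C@@H:9]([N:1]=[N:7]1)[C@@H:11](Cc1ccccc1)[CH2:10]2`.

The forecaster thought the ring carbon C9, with only its hydrogen, would be the more electrophilic of the two ring carbons. It reasoned that the methyl group on C8 would donate weakly. The forecaster pictured the donor orbital of the alkene concentrated on the bare methylene end C10. It inferred that the benzyl group on C11 would get in the way of the approach and shift electron density off that carbon. It reasoned that the pairing of C9 with C11 and of C8 with C10 would set these influences against each other. Both forming bonds should then be close in length, with the bond at C9 slightly further on. The forecaster judged that neither bond would be stretched far or nearly made. It concluded that the transition state would be central. On the energy, the forecaster argued that the alkene had no activating group and that the ring had only one weak donor. It expected the height of the barrier to rest on these two features.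

Now the drawing itself. The ring of the first molecule has six atoms, four of them nitrogen. C8 and C9 stand across from each other in that ring, with N6 and N2 on one side and N7 and N1 on the other. C8 keeps its methyl group and C9 its hydrogen. C10 is the methylene end of the alkene and C11 bears the benzyl group. C8-C10 and C9-C11 are the new bonds. In the drawn product, N6-N2 and N7-N1 are double bonds, while C8-N6, C8-N7, N1-C9 and N2-C9 are single bonds. C10-C11 drops to a single bond. C8 and C9 end up linked by three bridges of two atoms each, and all four nitrogen atoms stay in the product.

As drawn, from left to right, this step is a Diels-Alder reaction of an azine with an alkene or allene.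

To keep the names straight: partner A is `C[c:8]1[n:6][n:2][cH:9][n:1][n:7]1`, which bears N1, N2, N6, N7, C8 and C9, and partner B is `[CH2:10]=[CH:11]Cc1ccccc1`, which bears C10 and C11.

On the frontier orbitals, the levels to set side by side are the HOMO of partner B at -6.7 eV at B3LYP-D3(BJ)/def2-SVP and the LUMO of partner A at -3.0 eV at B3LYP-D3(BJ)/def2-SVP. The gap from the HOMO of partner B to the LUMO of partner A at B3LYP-D3(BJ)/def2-SVP, 3.7 eV, is smaller than the gap from the HOMO of partner A to the LUMO of partner B at B3LYP-D3(BJ)/def2-SVP, 6.2 eV.

Turning to energies, unless the sentence names something else, read every energy as electronic energy at ωB97M-V/def2-TZVP on geometries from B3LYP-D3(BJ)/def2-SVP in the gas phase and every barrier as measured from the separated molecules. For the whole step the calculation has a reaction energy that comes to -27.8 kcal/mol in electronic energy between the separate, relaxed molecules of the two sides at ωB97M-V/def2-TZVP//B3LYP-D3(BJ)/def2-SVP in the gas phase. On the height of the climb, with the saddle point and the minima on both sides kept as optimised at B3LYP-D3(BJ)/def2-SVP, the barrier in electronic energy above the separated molecules in the gas phase comes to 7.4 kcal/mol at B3LYP-D3(BJ)/def2-SVP, 4.1 kcal/mol at PBE0-D3(BJ)/def2-SVP, 7.2 kcal/mol at PBE0-D3(BJ)/def2-TZVP, 10.4 kcal/mol at ωB97X-D/def2-SVP and 11.8 kcal/mol at ωB97M-V/def2-TZVP. The blind forecast of 21.0 kcal/mol for the barrier in electronic energy above the separated molecules at ωB97M-V/def2-TZVP//B3LYP-D3(BJ)/def2-SVP in the gas phase was 9.2 kcal/mol too high.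

Next, the geometry of the saddle point, which has a single imaginary frequency of 442i cm-1. Taking the forming bonds one at a time, the optimised structure has C8-C10 at 2.12 Å at the transition state. The forecast of 2.28 Å for C8-C10 was 0.16 Å too long. The other forming bond stands at C9-C11 at 2.17 Å. The forecast of 2.22 Å for C9-C11 was 0.05 Å too long, which counts as a hit. The path ends with C8-C10 at 1.56 Å at the product end of the path and C9-C11 at 1.56 Å. As for the motion across the saddle point, of the stretching of the two forming bonds in the imaginary mode, C8-C10 makes up 53%.

What does it cost to bend the two molecules into that shape? The calculation has an electronic distortion energy of partner A of 20.1 kcal/mol at B3LYP-D3(BJ)/def2-SVP in the gas phase and an electronic distortion energy of partner B of 11.2 kcal/mol at B3LYP-D3(BJ)/def2-SVP in the gas phase. Set against this cost comes an electronic interaction energy of -24.0 kcal/mol between the two distorted partners at the transition state at B3LYP-D3(BJ)/def2-SVP in the gas phase.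

One convention for the rest of these notes: by bond order is meant the Wiberg bond order in the IAO basis, by charge the IAO charge, at B3LYP-D3(BJ)/def2-SVP. The forming bonds show C8-C10 with a bond order of 0.39 at the transition state and C9-C11 with a bond order of 0.35. In the ring, the nitrogen pairs stand at N7-N1 with a bond order of 1.60 and N6-N2 with a bond order of 1.61. The alkene partner has C10-C11 with a bond order of 1.49. Electron flow at this point: partner B has given up 0.14 e of charge at the transition state, and partner A has taken up 0.14 e of charge at the transition state.

How far along is all this? C8-C10 has made 41% of its change in bond order at the transition state, and C9-C11 has made 37% of its change in bond order. The two forming bonds have made 39% of their change in bond order on average. At the transition state, C8-C10 and C9-C11 are about equally far along. Along the whole route, the path has a single stage. The blind forecast that the transition state would be central does not hold: the transition state is early.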